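`CC(C)(C)[C:6]#[N+:4][CH2-:3].CCO[C:1]#[CH:8]`

Two new bonds, C6-C1 and C3-C8, have to be made in `CC(C)(C)[C:6]#[N+:4][CH2-:3].CCO[C:1]#[CH:8]>>CCO[C:1]1=[CH:8][CH2:3][N:4]=[C:6]1C(C)(C)C`, and none of the bonds drawn has to break. C3 is the methylene end of `[CH2-:3][N+:4]#[C:6]C(C)(C)C`, bonded to N4, and C6 carries the tert-butyl group. In `[CH:8]#[C:1]OCC`, C1 carries the ethoxy group and C8 is the terminal carbon of the triple bond. C1-C8 and N4-C6 are each drawn triple on the left and double on the right. Joining C6 to C1 and C3 to C8 closes a five-membered ring of C1, C8, C3, N4 and C6. The step drawn here, read from left to right, is a 1,3-dipolar cycloaddition of a nitrile ylide to an alkyne.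

The saddle point and the minima on both sides were optimised at B3LYP-D3(BJ)/def2-SVP, and every other level in this discussion is a single point on those structures. How high is the barrier at the level of the optimisation, and how far does the number differ from level to level? What does the reaction energy come to at each?

The setting, unless another is named: electronic energy, B3LYP-D3(BJ)/def2-SVP, the gas phase, with a barrier measured from the separated molecules. The optimisation's own level gives a barrier that comes to 2.9 kcal/mol in electronic energy above the separated molecules at B3LYP-D3(BJ)/def2-SVP in the gas phase. For the whole step it has a reaction energy that comes to -103.2 kcal/mol in electronic energy between the separate, relaxed molecules of the two sides at B3LYP-D3(BJ)/def2-SVP in the gas phase.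

The first single point keeps the functional of the optimisation and takes another basis set, and it comes to a barrier that comes to 1.6 kcal/mol in electronic energy above the separated molecules at B3LYP-D3(BJ)/6-31G(d)//B3LYP-D3(BJ)/def2-SVP in the gas phase. A second starting point gives a barrier that comes to 9.0 kcal/mol in electronic energy above the complex of the two partners at B3LYP-D3(BJ)/6-31G(d)//B3LYP-D3(BJ)/def2-SVP in the gas phase. One caution: in a basis of this size each partner borrows the other's basis functions once the two are close, which lowers the complex and the transition state by a few kcal/mol against the separated molecules (basis-set superposition). Over the whole step, the calculation has a reaction energy that comes to -107.0 kcal/mol in electronic energy between the separate, relaxed molecules of the two sides at B3LYP-D3(BJ)/6-31G(d)//B3LYP-D3(BJ)/def2-SVP in the gas phase. From B3LYP-D3(BJ)/def2-SVP to B3LYP-D3(BJ)/6-31G(d)//B3LYP-D3(BJ)/def2-SVP the barrier, counted from the separated molecules, falls by 1.3 kcal/mol; both barriers are in electronic energy in the gas phase.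

Keeping that basis set and taking another functional yields a barrier that comes to 3.7 kcal/mol in electronic energy above the separated molecules at M06-2X/6-31G(d)//B3LYP-D3(BJ)/def2-SVP in the gas phase. Beside it stands a reaction energy that comes to -109.9 kcal/mol in electronic energy between the separate, relaxed molecules of the two sides at M06-2X/6-31G(d)//B3LYP-D3(BJ)/def2-SVP in the gas phase. From B3LYP-D3(BJ)/def2-SVP to M06-2X/6-31G(d)//B3LYP-D3(BJ)/def2-SVP the barrier, counted from the separated molecules, moves by 0.8 kcal/mol: the two values count as about the same; both barriers are in electronic energy in the gas phase.

A third functional, on the basis set of the optimisation, yields a barrier that comes to 2.2 kcal/mol in electronic energy above the separated molecules at PBE0-D3(BJ)/def2-SVP//B3LYP-D3(BJ)/def2-SVP in the gas phase. For the whole step there is a reaction energy that comes to -113.8 kcal/mol in electronic energy between the separate, relaxed molecules of the two sides at PBE0-D3(BJ)/def2-SVP//B3LYP-D3(BJ)/def2-SVP in the gas phase. From B3LYP-D3(BJ)/def2-SVP to PBE0-D3(BJ)/def2-SVP//B3LYP-D3(BJ)/def2-SVP the barrier, counted from the separated molecules, moves by 0.7 kcal/mol: the two values count as about the same; both barriers are in electronic energy in the gas phase.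

The same functional on the remaining basis set has a barrier that comes to 4.2 kcal/mol in electronic energy above the separated molecules at PBE0-D3(BJ)/def2-TZVP//B3LYP-D3(BJ)/def2-SVP in the gas phase. The step as a whole shows a reaction energy that comes to -108.7 kcal/mol in electronic energy between the separate, relaxed molecules of the two sides at PBE0-D3(BJ)/def2-TZVP//B3LYP-D3(BJ)/def2-SVP in the gas phase. From B3LYP-D3(BJ)/def2-SVP to PBE0-D3(BJ)/def2-TZVP//B3LYP-D3(BJ)/def2-SVP the barrier, counted from the separated molecules, rises by 1.3 kcal/mol; both barriers are in electronic energy in the gas phase.

The remaining functional, again on the basis set of the optimisation, has a barrier that comes to 5.2 kcal/mol in electronic energy above the separated molecules at ωB97X-D/def2-SVP//B3LYP-D3(BJ)/def2-SVP in the gas phase. Its figure for the whole step is a reaction energy that comes to -111.2 kcal/mol in electronic energy between the separate, relaxed molecules of the two sides at ωB97X-D/def2-SVP//B3LYP-D3(BJ)/def2-SVP in the gas phase. From B3LYP-D3(BJ)/def2-SVP to ωB97X-D/def2-SVP//B3LYP-D3(BJ)/def2-SVP the barrier, counted from the separated molecules, rises by 2.3 kcal/mol; both barriers are in electronic energy in the gas phase.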